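A: Two bonds are at stake in `C/[CH:5]=[C:3](/N)[C:4](=[O:6])[O:9]N`. C5-O9 forms and C4-O9 breaks. The oxygen O9, which carries an amino group, leaves the carbonyl carbon C4 and ends on C5, the alkene carbon that bears the methyl group.

B: And what is left of the skeleton?

A: In the product `C[CH:5]([O:9]N)[C:3](N)=[C:4]=[O:6]`, C3-C5 drops to a single bond and C4-C3 rises to a double bond. C4 keeps O6, and C3 keeps its own amino group.

B: Which atoms take part at the saddle point?

A: C5, C3, C4 and O9. At the saddle point the reacting atoms form a ring of four atoms. O9 moves across from one end of the three-carbon chain to the other.

B: Then the questions are plain. How high is the barrier for such a shift? How does the product end of the path stand against the reactant end? And how does each number move when the level is changed? State your conventions.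

A: Here they are: barriers are counted from the minimum at the reactant end of the path; unless something else is named they are given in electronic energy, in the gas phase, at B3LYP-D3(BJ)/def2-SVP. The saddle point and the minima on both sides were optimised there, and the other levels are single points on those structures.

B: Begin with the level of the optimisation.

A: For the migration of O9 the calculation gives a barrier in electronic energy above the minimum at the reactant end of the path at B3LYP-D3(BJ)/def2-SVP in the gas phase that comes to 61.6 kcal/mol. Between the two ends it gives a reaction energy of 32.1 kcal/mol in electronic energy between the minima at the two ends of the path at B3LYP-D3(BJ)/def2-SVP in the gas phase.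

B: Now keep the basis set and leave out the dispersion term.

A: The calculation then gives a barrier in electronic energy above the minimum at the reactant end of the path at B3LYP/def2-SVP//B3LYP-D3(BJ)/def2-SVP in the gas phase that comes to 62.1 kcal/mol. As for the shift, going from B3LYP-D3(BJ)/def2-SVP to B3LYP/def2-SVP//B3LYP-D3(BJ)/def2-SVP, in electronic energy in the gas phase, moves the barrier, counted from the minimum at the reactant end of the path, by 0.5 kcal/mol, which counts as about the same. For the two ends it gives a reaction energy of 32.7 kcal/mol in electronic energy between the minima at the two ends of the path at B3LYP/def2-SVP//B3LYP-D3(BJ)/def2-SVP in the gas phase.

B: And the third level in the set?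

A: There the calculation yields a barrier in electronic energy above the minimum at the reactant end of the path at M06-2X/def2-TZVP//B3LYP-D3(BJ)/def2-SVP in the gas phase that comes to 65.2 kcal/mol. The companion number is a reaction energy of 29.2 kcal/mol in electronic energy between the minima at the two ends of the path at M06-2X/def2-TZVP//B3LYP-D3(BJ)/def2-SVP in the gas phase.

B: What is the shift against the level of the optimisation?

A: According to the calculation, going from B3LYP-D3(BJ)/def2-SVP to M06-2X/def2-TZVP//B3LYP-D3(BJ)/def2-SVP, in electronic energy in the gas phase, raises the barrier, counted from the minimum at the reactant end of the path, by 3.6 kcal/mol.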